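The bonds to be made and broken carry their atom labels in the drawing: `C/[N+:7]([CH2-:4])=[CH:2]/[C:9](C)=O.C[CH:3]=[CH2:6]>>C[N:7]1[CH2:4][C@@H:3](C)[CH2:6][C@H:2]1[C:9](C)=O`. The step drawn here, read from left to right, is a 1,3-dipolar cycloaddition of an azomethine ylide to an alkene. The ylide `[CH2-:4]/[N+:7](C)=[CH:2]\[C:9](C)=O` has a three-atom unit of C2, N7 and C4. N7 carries the formal positive charge, a methyl group, a double bond to C2 and a single bond to C4. C4 is a methylene end with the formal negative charge. C2 has one hydrogen and an acetyl group, attached through its carbonyl carbon C9. The alkene `[CH2:6]=[CH:3]C` is propene: C6 is its unsubstituted methylene end, and C3 has one hydrogen and a methyl group. Two bonds form: C2-C6 joins the acetyl-bearing carbon to the methylene end of propene, and C4-C3 joins the methylene end of the ylide to the methyl-bearing alkene carbon. No bond breaks outright. C6-C3 and C2-N7 each drop to a single bond. The product `C[C:9](=O)[C@@H:2]1[CH2:6][C@H:3](C)[CH2:4][N:7]1C` is a five-membered ring with N7 as an uncharged amine nitrogen, the acetyl group on C2 and the methyl group on C3, each of these two carbons now a stereocentre. In this class two molecules meet at the saddle point; level, geometries and harmonic frequencies: B3LYP-D3(BJ)/def2-SVP, gas phase; both barriers count from the separated molecules. To the electronic barrier is added the change in zero-point energy, the energy that a molecule's vibrations keep even at absolute zero. A barrier of 3.7 kcal/mol with zero-point energy stands beside this step's electronic barrier of 2.0 kcal/mol: the correction is +1.7 kcal/mol. Counted over 170 of the class's steps, the correction has a median of +1.5 kcal/mol; the middle four fifths reach from +1.1 kcal/mol to +1.9 kcal/mol; the step told here lies inside that range. With 1.5 kcal/mol added, the electronic barrier met the barrier with zero-point energy within 0.4 kcal/mol in at least four of five counted steps; the same serves for a further step of the class. On this step the rule predicts 3.5 kcal/mol, the calculation finds 3.7 kcal/mol, 0.2 kcal/mol away, inside the margin.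

How often such an estimate holds was counted on some computed cases of the class; for further cases it may hold less often.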